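`CC(=O)OCc1cc[c:2](-[c:1]2[n:9][o:6][c:3](=O)[o:5]2)cn1`

Which bonds change in this step, and between which atoms?

The bonds to be made and broken run between the labelled atoms C2, C1, N9, O6, C3 and O5 of this reaction: `CC(=O)OCc1cc[c:2](-[c:1]2[n:9][o:6][c:3](=O)[o:5]2)cn1>>CC(=O)OCc1cc[c:2]([N:9]=[C:1]=[O:5])cn1.O=[C:3]=[O:6]`. The step drawn here, read from left to right, is a loss of carbon dioxide from a dioxazolone to an isocyanate (the Lossen type).

One bond forms: C2-N9 is new on the product side. Three bonds break: C2-C1, N9-O6 and C3-O5 are lost.

The reactant, `CC(=O)OCc1cc[c:2](-[c:1]2[n:9][o:6][c:3](=O)[o:5]2)cn1`, is a pyridine with two substituents. An acetoxymethyl group stands on the ring carbon next to the ring nitrogen, and a five-membered ring is attached to the carbon across the pyridine from that one. C2 is the pyridine carbon that bears this five-membered ring, and one carbon with its hydrogen lies between C2 and the ring nitrogen. C1 is the atom of the five-membered ring joined to C2; it carries no hydrogen, and its neighbours in that ring are N9 and O5. From N9 the ring runs on to O6 and C3, and C3 is bonded to O5. C3 also carries a carbonyl oxygen.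

The product side holds two molecules. One is carbon dioxide, `O=[C:3]=[O:6]`, whose carbon is C3 and whose oxygens are O6 and the carbonyl oxygen; O6-C3 rises to a double bond. The other, `CC(=O)OCc1cc[c:2]([N:9]=[C:1]=[O:5])cn1`, is a pyridine with the acetoxymethyl group and an isocyanate group on C2, its atoms in the chain C2, N9, C1, O5; C1-O5 rises to a double bond.

By reaction energy is meant the difference between the separate, relaxed molecules of the two sides; one set of geometries, optimised at B3LYP-D3(BJ)/def2-SVP, serves both levels; electronic energies in the gas phase are used throughout. For this step the calculation gives a reaction energy of -45.7 kcal/mol at B3LYP/def2-SVP and of -42.0 kcal/mol at B3LYP-D3(BJ)/def2-SVP: the reaction energy shifts by +3.7 kcal/mol. In this class, with 256 steps counted, shifts run from +3.2 kcal/mol to +4.2 kcal/mol in eight cases of ten, with a median of +3.5 kcal/mol; this step is among those counted and lies inside that span. With a further step of this class in hand, the class's rule gives its reaction energy at B3LYP-D3(BJ)/def2-SVP as the one at B3LYP/def2-SVP plus 3.5 kcal/mol, give or take 0.7 kcal/mol (how far the span above reaches from its median); that margin is on the change of level alone. On this step: -45.7 kcal/mol plus 3.5 kcal/mol gives -42.2 kcal/mol; at B3LYP-D3(BJ)/def2-SVP the calculation gives -42.0 kcal/mol, 0.2 kcal/mol away, inside the margin.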